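One bond has to be made and two have to be broken in `COc1cccc(-c2cccc[n:8]2)c1.[CH2:1]1[O:3][O:4]1>>COc1cccc(-c2cccc[n+:8]2[O-:3])c1.[CH2:1]=[O:4]`: N8-O3 forms, while O3-O4 and O3-C1 break. O4-C1 rises to a double bond. Reading the drawing the way I read any scheme, the left side holds a pyridine ring with a methoxyphenyl group on the carbon next to N8, plus a three-membered ring of C1, O3 and O4. On the right, O3 is bonded to N8, with a formal plus charge on N8 and a formal minus charge on O3, and C1 and O4 leave as a molecule of their own. The methoxy group and the aryl ring are drawn alike on both sides.

The step drawn here, read from left to right, is an oxidation of a pyridine at nitrogen to its N-oxide by a dioxirane.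

When I plan a step, I want to know what it costs to get over the barrier and what energy lies between the two sides. The saddle point and the minima on both sides were optimised at B3LYP-D3(BJ)/def2-SVP, and every other level named below is a single point on those structures. How high is the barrier at the level of the geometry? What do the other levels make of this one saddle point? And what do they say about the two sides of the reaction?

Unless something else is named, barriers are counted from the separated molecules and given in electronic energy, in the gas phase, at B3LYP-D3(BJ)/def2-SVP. On the way from the drawn starting materials to the saddle point, the step meets a barrier that comes to 3.8 kcal/mol above the separated molecules, in electronic energy at B3LYP-D3(BJ)/def2-SVP in the gas phase.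

Now the single points, one at a time. The first of them comes out with a barrier that comes to 9.8 kcal/mol above the separated molecules, in electronic energy at B3LYP/6-31G(d)//B3LYP-D3(BJ)/def2-SVP in the gas phase. The next, on the same basis set, comes out with a barrier that comes to 3.8 kcal/mol above the separated molecules, in electronic energy at B3LYP-D3(BJ)/6-31G(d)//B3LYP-D3(BJ)/def2-SVP in the gas phase. Back on the basis set of the geometry, a further single point brings a barrier that comes to 13.2 kcal/mol above the separated molecules, in electronic energy at ωB97X-D/def2-SVP//B3LYP-D3(BJ)/def2-SVP in the gas phase. The last single point brings a barrier that comes to 20.6 kcal/mol above the separated molecules, in electronic energy at M06-2X/def2-TZVP//B3LYP-D3(BJ)/def2-SVP in the gas phase.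

What about the two sides of the step, with the three-membered ring gone? For the structures as optimised, the calculation finds a reaction energy of -32.3 kcal/mol between the separate, relaxed molecules of the two sides, in electronic energy at B3LYP-D3(BJ)/def2-SVP in the gas phase. Taking the single points in the order used for the barriers, there is a reaction energy of -27.1 kcal/mol between the separate, relaxed molecules of the two sides, in electronic energy at B3LYP/6-31G(d)//B3LYP-D3(BJ)/def2-SVP in the gas phase, and then a reaction energy of -28.5 kcal/mol between the separate, relaxed molecules of the two sides, in electronic energy at B3LYP-D3(BJ)/6-31G(d)//B3LYP-D3(BJ)/def2-SVP in the gas phase. The remaining two return a reaction energy of -29.6 kcal/mol between the separate, relaxed molecules of the two sides, in electronic energy at ωB97X-D/def2-SVP//B3LYP-D3(BJ)/def2-SVP in the gas phase and a reaction energy of -25.0 kcal/mol between the separate, relaxed molecules of the two sides, in electronic energy at M06-2X/def2-TZVP//B3LYP-D3(BJ)/def2-SVP in the gas phase.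

How far does each barrier stand from the one at the level of the geometry? I go through them in the same order as before. For the first single point, from B3LYP-D3(BJ)/def2-SVP to B3LYP/6-31G(d)//B3LYP-D3(BJ)/def2-SVP the barrier, counted from the separated molecules, rises by 6.0 kcal/mol; both barriers are in electronic energy in the gas phase. For the second, from B3LYP-D3(BJ)/def2-SVP to B3LYP-D3(BJ)/6-31G(d)//B3LYP-D3(BJ)/def2-SVP the barrier, counted from the separated molecules, moves by 0.0 kcal/mol: the two values count as about the same; both barriers are in electronic energy in the gas phase. Turning to the third, from B3LYP-D3(BJ)/def2-SVP to ωB97X-D/def2-SVP//B3LYP-D3(BJ)/def2-SVP the barrier, counted from the separated molecules, rises by 9.4 kcal/mol; both barriers are in electronic energy in the gas phase. And for the last, from B3LYP-D3(BJ)/def2-SVP to M06-2X/def2-TZVP//B3LYP-D3(BJ)/def2-SVP the barrier, counted from the separated molecules, rises by 16.8 kcal/mol; both barriers are in electronic energy in the gas phase. Outside that comparison, ωB97M-V/def2-TZVP, which benchmarks usually find more accurate, gives this step a barrier of 17.0 kcal/mol and a reaction energy of -25.5 kcal/mol on the same geometries.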